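The bonds at stake in `[H]/[N:9]=[C:6](\C)O.C/[N:5]=[CH:2]/N>>C[N:5]1[CH:2](N)[NH:9][C:6]1(C)O` are C2-N9 and N5-C6, which form, and C2-N5 and C6-N9, which each drop to a single bond. No atom leaves either molecule, and no bond breaks outright. A class means here the same pattern of bonds that form, break or change their order, between the same elements; its members are steps of two public data sets, computed anew.

One molecule, `[H]/[N:9]=[C:6](\C)O`, is the imidic acid form of acetamide. Its C6 carries a methyl group and a hydroxyl group and is double-bonded to N9, and N9 carries one hydrogen. The other molecule, `C/[N:5]=[CH:2]/N`, is a formamidine with a methyl group on one nitrogen. Its C2 carries one hydrogen and an amino group and is double-bonded to N5, and N5 carries the methyl group. Each molecule thus brings one carbon-nitrogen double bond to the step. The new links pair these two double bonds crosswise: the nitrogen N9 of the imidic acid goes to the carbon C2 of the formamidine, and the nitrogen N5 of the formamidine goes to the carbon C6 of the imidic acid. Both new bonds join a carbon to a nitrogen, and neither joins the two carbons or the two nitrogens. The methyl, hydroxyl and amino groups stay on the atoms that carry them as drawn, and no hydrogen changes place. The product, `C[N:5]1[CH:2](N)[NH:9][C:6]1(C)O`, holds what is new: a saturated four-membered ring of alternating carbon and nitrogen atoms. C2 now bears the amino group and one hydrogen beside its two ring nitrogens, C6 bears the methyl and hydroxyl groups beside its two ring nitrogens, N5 is a ring nitrogen with the methyl group, and N9 is a ring nitrogen with one hydrogen.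

Both barriers are electronic energies in the gas phase, counted from the separated molecules, on geometries from B3LYP-D3(BJ)/def2-SVP. At M06-2X/def2-TZVP this step's barrier is 53.6 kcal/mol, at ωB97M-V/def2-TZVP 52.2 kcal/mol: a move by -1.4 kcal/mol. Of its class 31 steps are computed alike: for them that move has a median of -1.2 kcal/mol, and eight of ten lie between -1.6 kcal/mol and -0.9 kcal/mol: this step lies inside that span. What to allow for on a next step of this class computed alike: 0.4 kcal/mol around the barrier at M06-2X/def2-TZVP with the class's median added, as in eight of ten or more of these steps. For this step the sum is 52.4 kcal/mol and the barrier at ωB97M-V/def2-TZVP 52.2 kcal/mol: 0.2 kcal/mol apart, within the allowance; taken as it is, the barrier at M06-2X/def2-TZVP misses that at ωB97M-V/def2-TZVP by 1.4 kcal/mol; this step is itself among the 31 steps counted.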